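Question: for the step `COC(=O)[N:2]=[N+:4]=[N-:5].CS(=O)(=O)/[CH:7]=[CH:3]/C>>COC(=O)[N:2]1[N:4]=[N:5][C@@H:7](S(C)(=O)=O)[C@@H:3]1C`, which bonds change, and how far does its barrier differ from one level of theory to another?

Two new bonds have to be made, N2-C3 and N5-C7, and the drawing shows no bond that breaks. C3-C7 drops to a single bond, and so does N2-N4. The terminal nitrogen N5 of the azide ends on C7, the carbon that carries the methylsulfonyl group. N2, which carries the methoxycarbonyl group, ends on C3, the carbon that carries the methyl group. The drawn product holds N2, N4, N5, C7 and C3 in one ring. The step drawn here, read from left to right, is a 1,3-dipolar cycloaddition of an azide to an alkene.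

At the saddle point the reacting atoms form a ring of five atoms. That saddle point and the minima on both sides were optimised at B3LYP-D3(BJ)/def2-SVP in the gas phase, and each other level named below is a single-point energy on those same geometries. Three questions stand open. What does each other level do to the barrier? How high is the barrier at each level? What reaction energy does each level assign?

For the energies, what follows is electronic energy at B3LYP-D3(BJ)/def2-SVP in the gas phase, with each barrier counted from the separated molecules, wherever nothing else is named. Taking the other levels one at a time, from B3LYP-D3(BJ)/def2-SVP to B3LYP/6-31G(d)//B3LYP-D3(BJ)/def2-SVP the barrier, counted from the separated molecules, rises by 8.2 kcal/mol; both barriers are in electronic energy in the gas phase. Two of the remaining levels differ only in basis set. For the first of this pair, from B3LYP-D3(BJ)/def2-SVP to ωB97X-D/def2-SVP//B3LYP-D3(BJ)/def2-SVP the barrier, counted from the separated molecules, rises by 5.2 kcal/mol; both barriers are in electronic energy in the gas phase. For the second, from B3LYP-D3(BJ)/def2-SVP to ωB97X-D/6-311+G(d,p)//B3LYP-D3(BJ)/def2-SVP the barrier, counted from the separated molecules, rises by 6.8 kcal/mol; both barriers are in electronic energy in the gas phase. The remaining level pairs another functional with another basis set, and from B3LYP-D3(BJ)/def2-SVP to ωB97M-V/def2-TZVP//B3LYP-D3(BJ)/def2-SVP the barrier, counted from the separated molecules, rises by 7.7 kcal/mol; both barriers are in electronic energy in the gas phase.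

Now the barriers themselves, in the same order. The calculation finds a barrier of 11.9 kcal/mol at B3LYP-D3(BJ)/def2-SVP in the gas phase, in electronic energy, above the separated molecules. The first single point assigns the same saddle point a barrier of 20.1 kcal/mol at B3LYP/6-31G(d)//B3LYP-D3(BJ)/def2-SVP in the gas phase, in electronic energy, above the separated molecules. The pair that differs in basis set opens with a barrier of 17.1 kcal/mol at ωB97X-D/def2-SVP//B3LYP-D3(BJ)/def2-SVP in the gas phase, in electronic energy, above the separated molecules. Its second member gives a barrier of 18.7 kcal/mol at ωB97X-D/6-311+G(d,p)//B3LYP-D3(BJ)/def2-SVP in the gas phase, in electronic energy, above the separated molecules. The remaining level gives a barrier of 19.6 kcal/mol at ωB97M-V/def2-TZVP//B3LYP-D3(BJ)/def2-SVP in the gas phase, in electronic energy, above the separated molecules.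

The two ends of the step remain, again in the same order of levels. The geometry's own level assigns a -32.0 kcal/mol reaction energy at B3LYP-D3(BJ)/def2-SVP in the gas phase, in electronic energy, between the separate, relaxed molecules of the two sides. Next in the sequence stands a -23.8 kcal/mol reaction energy at B3LYP/6-31G(d)//B3LYP-D3(BJ)/def2-SVP in the gas phase, in electronic energy, between the separate, relaxed molecules of the two sides. The pair then gives a -37.1 kcal/mol reaction energy at ωB97X-D/def2-SVP//B3LYP-D3(BJ)/def2-SVP in the gas phase, in electronic energy, between the separate, relaxed molecules of the two sides. Its second member gives a -32.8 kcal/mol reaction energy at ωB97X-D/6-311+G(d,p)//B3LYP-D3(BJ)/def2-SVP in the gas phase, in electronic energy, between the separate, relaxed molecules of the two sides. The sequence closes with a -31.3 kcal/mol reaction energy at ωB97M-V/def2-TZVP//B3LYP-D3(BJ)/def2-SVP in the gas phase, in electronic energy, between the separate, relaxed molecules of the two sides.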